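The ring in which the bonds change has six atoms, and the reaction as drawn shows them: `CS/[CH:5]=[CH:9]/[CH:4]=[CH2:6].CO/[CH:8]=[CH:1]/C=O>>CO[C@@H:8]1[CH2:6][CH:4]=[CH:9][C@H:5](SC)[C@H:1]1C=O`. Four of them, C5, C9, C4 and C6, come from the diene, and the other two, C8 and C1, come from the alkene partner `CO/[CH:8]=[CH:1]/C=O`, which carries a methoxy group on C8 and a formyl group on C1. C6-C8 forms and C5-C1 forms. C4-C9 rises to a double bond, while C6-C4, C9-C5 and C8-C1 each drop to a single bond.

A bench chemist reads this pair as one swap on one carbon. The diene `[CH2:6]=[CH:4]/[CH:9]=[CH:5]/SC` has a methylthio group on C5. The diene `[CH2:6]=[CH:4]/[CH:9]=[CH:5]/C` has a methyl group in that place, and the partner stays as it is. The swap sits directly on an atom that gains a bond. What does it do to the barrier? Does the new bond at C5 keep its distance at the transition state, and what happens at the other new bond, at C6? Does the charge on C5 respond?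

The energies come with one convention: energies are given in electronic energy at ωB97M-V/def2-TZVP//B3LYP-D3(BJ)/def2-SVP in the gas phase and a barrier is counted from the separated molecules, unless something else is named. Each member's transition state is the exo one; the endo paths are not compared here. In the calculation, going from the methyl member to the methylthio member lowers the barrier in electronic energy above the separated molecules at ωB97M-V/def2-TZVP//B3LYP-D3(BJ)/def2-SVP in the gas phase by 2.4 kcal/mol, from 24.6 kcal/mol to 22.2 kcal/mol. A second pair of barriers stands beside those two: the barrier in electronic energy above the separated molecules at B3LYP-D3(BJ)/def2-SVP in the gas phase for the methyl member, 17.8 kcal/mol, is higher than that for the methylthio member, 14.1 kcal/mol.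

Now for the transition states themselves, read one bond at a time, starting at the atom where the swap was made. One more convention is needed for this part: charges are IAO charges and bond orders are Wiberg bond orders in the IAO basis, at B3LYP-D3(BJ)/def2-SVP. At the carbon carrying the group, C5-C1 at the transition state of the methylthio member, 2.78 Å, is longer than that bond at the transition state of the methyl member, 2.59 Å. Over at the other end of the ring, C6-C8 at the transition state of the methylthio member, 1.88 Å, is shorter than that bond at the transition state of the methyl member, 1.92 Å.

How far has each new bond come within its own member? At the transition state of the methyl member, C6-C8 is further along than C5-C1, and C6-C8 is further along than C5-C1 at the transition state of the methylthio member. On the whole path, the transition state is early in both members.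

What about the charge on the carbon that carries the group? For that atom, the charge on C5 at the transition state of the methylthio member, -0.22 e, is more negative than that at the transition state of the methyl member, -0.07 e. Elsewhere among the reacting carbons, the two members are about the same in the charge on C6, the charge on C8 and the charge on C1, all at the transition state.

Where does the step end? The methylthio member closes to `CO[C@@H]1CC=C[C@H](SC)[C@H]1C=O` and the methyl member closes to `CO[C@@H]1CC=C[C@H](C)[C@H]1C=O`. For these two ring products, the reaction energy in electronic energy between the separate, relaxed molecules of the two sides at ωB97M-V/def2-TZVP//B3LYP-D3(BJ)/def2-SVP in the gas phase for the methyl member, -36.3 kcal/mol, and that for the methylthio member, -36.7 kcal/mol, are about the same.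

Does the C5-C1 distance at the transition state go along with the barrier here?

In this pair the lower barrier in electronic energy above the separated molecules at ωB97M-V/def2-TZVP//B3LYP-D3(BJ)/def2-SVP in the gas phase goes with the longer C5-C1 distance at the transition state.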